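The cyanomethyl member: `C/[CH:3]=[CH:5]\CC#N.C1CC1[C:1](=[O:2])[O:9][OH:6]>>C[C@H:3]1[C@@H:5](CC#N)[O:6]1.C1CC1[C:1]([OH:2])=[O:9]`

The trifluoromethoxy member: `C/[CH:3]=[CH:5]\OC(F)(F)F.C1CC1[C:1](=[O:2])[O:9][OH:6]>>C[C@H:3]1[C@@H:5](OC(F)(F)F)[O:6]1.C1CC1[C:1]([OH:2])=[O:9]`

Taken from left to right as drawn, each of the two reactions is an epoxidation of an alkene by a peracid (the Prilezhaev reaction).

One swap separates the two: the group on C5 is cyanomethyl in the cyanomethyl member and trifluoromethoxy in the trifluoromethoxy member. Note to self, the peracid is the same molecule in both. Left-hand side of each member: an alkene with its double bond between C3 and C5, plus the cyclopropyl peracid, with H6 on O6 and O6 on O9. Right-hand side of each member: an epoxide plus the cyclopropyl carboxylic acid. The epoxide is a three-membered ring of two carbons and one oxygen. Its ring atoms are C3, C5 and O6.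

The bond changes are the same for both members. New on the right: C3-O6, C5-O6 and H6-O2. Gone from the left: O6-H6 and O6-O9. C3-C5 drops to a single bond, C1-O2 drops to a single bond, and O9-C1 rises to a double bond. In the acid, O9 is therefore the carbonyl oxygen and O2 carries the hydrogen.

The changed group sits directly on C5, an atom whose bonds change: on an alkene carbon on the left, on a ring carbon of the epoxide on the right. Cyanomethyl is joined to C5 through its methylene carbon, which carries the cyano group. Trifluoromethoxy is joined to C5 through its oxygen, which carries the trifluoromethyl group.

The same structures, those optimised in the gas phase, are used in both media; both reaction energies are defined alike: the difference between the separate, relaxed molecules of the two sides, with the left-hand side subtracted; the four reaction energies are electronic energies, computed at B3LYP-D3(BJ)/def2-SVP; lower means more negative or less positive, and a lower member is named only where the two differ by more than 1.0 kcal/mol.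

In the gas phase, -50.1 kcal/mol is computed as the reaction energy of the cyanomethyl member, -50.9 kcal/mol as that of the trifluoromethoxy member; the two differ by 0.8 kcal/mol: too close to call.

The reaction energies in a conductor-like polarizable continuum model of acetonitrile are -52.3 kcal/mol (the cyanomethyl member) and -53.6 kcal/mol (the trifluoromethoxy member): the trifluoromethoxy member is lower in reaction energy by 1.3 kcal/mol.

Subtracting the cyanomethyl member's reaction energy from the trifluoromethoxy member's gives the energy of a formal exchange: the trifluoromethoxy member's reaction forwards, the cyanomethyl member's backwards.

From the gas phase to the conductor-like model of acetonitrile, -2.2 kcal/mol is the shift of the cyanomethyl member's reaction energy and -2.7 kcal/mol that of the trifluoromethoxy member's; that takes the difference from -0.8 kcal/mol to -1.3 kcal/mol: a change of 0.5 kcal/mol.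

For 570 counted pairs from 412 reactions of the class, 0.3 kcal/mol is the median size of a difference's change, 2.7 kcal/mol that of a reaction energy's shift; in eight pairs out of ten the change is 0.8 kcal/mol or less; a lower member is named in the gas phase in 314 pairs; in the conductor-like model of acetonitrile that member stays lower in 288, gives way in none, and the call is too close in 26; the pairs counted for the class include this pair.

For one more pair from the class, carry the difference in the gas phase over unchanged; eight times out of ten the difference in the conductor-like model of acetonitrile lies within 0.8 kcal/mol of that; the ranking is kept in 288 of 314 ranked pairs; one reaction energy alone shifts by 2.7 kcal/mol in the median, at least double the 0.3 kcal/mol of a difference; the 0.8 kcal/mol reflects how the differences scatter, not how accurate the continuum model is.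

For this pair the rule is off by 0.5 kcal/mol, a miss within the 0.8 kcal/mol that covers eight pairs in ten; the call is too close in the gas phase; in the conductor-like model of acetonitrile the lower reaction energy belongs to the trifluoromethoxy member.

How often such an estimate holds was counted on some computed cases of the class; for further cases it may hold less often.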